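The step is drawn as `[H]/[N:1]=[CH:2]/[O:4][CH:7]1CC1>>C1C[CH:7]1[NH:1][CH:2]=[O:4]`: a cyclopropyl group sits on O4 through its ring carbon C7, and N1 and C2 each carry one hydrogen. What changes in this step is this: a carbon-nitrogen bond forms, a carbon-oxygen bond breaks, a carbon-oxygen single bond becomes a double bond and a carbon-nitrogen double bond becomes a single bond; the class of this step holds steps that start from one molecule, taken from two public data sets and computed anew, that share one pattern of such changes with it. The class takes in which changing bonds share an atom and leaves out all else in a structure; in size the members go up to 9 non-hydrogen atoms. The reactant is an imidate, in which C2 stands between N1 and O4, double-bonded to the nitrogen and single-bonded to the oxygen. O4 is the link to C7, which belongs to a three-membered carbon ring, carries one hydrogen and is bonded to the two methylene carbons of that ring. N1 and C7 are not bonded in the drawing; they stand three bonds apart, along the chain N1, C2, O4, C7. The cyclopropyl group changes its place from oxygen to nitrogen within one molecule. N1-C7 forms and O4-C7 breaks. C2-O4 rises to a double bond, and N1-C2 drops to a single bond. At the saddle point the reacting atoms N1, C2, O4 and C7 form a ring of four atoms. The product is a formamide: the new N1-C7 bond ties the cyclopropyl group to N1, which now bears that group, one hydrogen and C2, and O4 is now a carbonyl oxygen on C2. The geometries come from B3LYP-D3(BJ)/def2-SVP; the barriers, electronic energies in the gas phase, count from the minimum at the reactant end of the path. -0.8 kcal/mol: by so much this step's barrier moves from B3LYP/def2-SVP, 59.2 kcal/mol, to B3LYP-D3(BJ)/def2-SVP, 58.4 kcal/mol. For that change the class's median is -0.5 kcal/mol over 50 steps computed alike; eight of ten lie between -1.0 kcal/mol and -0.1 kcal/mol; this step lies inside that span. A small median move, -0.5 kcal/mol: the allowance is what to mind; the barrier at B3LYP-D3(BJ)/def2-SVP of a next step computed alike is estimated by its barrier at B3LYP/def2-SVP with the class's median added, give or take 0.5 kcal/mol: eight of ten or more of the counted steps lay inside. 0.8 kcal/mol is this step's miss with nothing added, 0.3 kcal/mol its miss with the median added (59.2 kcal/mol gives 58.7 kcal/mol, against 58.4 kcal/mol at B3LYP-D3(BJ)/def2-SVP); the second is within the allowance. The 50 steps counted include this step.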